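Student: How close can someone get to the transition state of this ring closure from the drawings alone?

Let us start with what the forecaster could see. It had the open chain `C/[N:9]=[C:5](C)/[CH:7]=[CH:6]\O`, the ring `C[N:9]1[C@H:6](O)[CH:7]=[C:5]1C`, the list of bonds that change, and the method to be used. It saw no energy, no length and no bond order.

The drawings themselves say this. N9 is doubly bonded to C5, C5 is joined to C7, and C7 is doubly bonded to C6, which carries the hydroxyl group. C5 and N9 each carry a methyl group. In the product C6-N9 forms, so a ring of four atoms closes. C6-C7 drops to a single bond, C5-C7 rises to a double bond, and C5-N9 drops to a single bond.

The forecaster reasoned that the chain would have to twist at both ends to bring its terminal atoms into overlap. It expected the closure to cost energy, because the conjugation of the open chain would be given up for a small ring. From this the forecaster concluded that the barrier should lie toward the top of what closures of this kind need. It thought that the hydroxyl group on the closing carbon would make the new bond easy to stretch in the ring. The forecaster pictured a transition state that would look like the ring with the new bond elongated but already established. It therefore guessed a short distance between the two ends, and it expected a late position on the path.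

Now to the calculation. On the course of the path, the path runs in one stage. At the saddle point the calculation gives C6-N9 at 2.12 Å at the transition state, and for the closed ring it gives C6-N9 at 1.52 Å at the product end of the path. A word on terms: by bond order is meant the Wiberg bond order in the IAO basis, by charge the IAO charge, at B3LYP-D3(BJ)/def2-SVP. For the new bond the calculation gives C6-N9 with a bond order of 0.45 at the transition state, and C6-N9 has covered 45% of the way to its product bond order. Around the rest of the ring it finds C6-C7 with a bond order of 1.29, C5-C7 with a bond order of 1.41 and C5-N9 with a bond order of 1.44.

Next comes the question of how high the climb is. A convention is needed here: unless something else is named, an energy here is an electronic energy at M06-2X/def2-TZVP on geometries from B3LYP-D3(BJ)/def2-SVP in the gas phase, and a barrier is counted from the minimum at the reactant end of the path. The calculation gives a barrier of 45.6 kcal/mol in electronic energy above the minimum at the reactant end of the path at M06-2X/def2-TZVP//B3LYP-D3(BJ)/def2-SVP in the gas phase. For the closure as a whole it gives a reaction energy of 12.1 kcal/mol in electronic energy between the minima at the two ends of the path at M06-2X/def2-TZVP//B3LYP-D3(BJ)/def2-SVP in the gas phase.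

Now the guesses, one by one. On the distance: the blind forecast of 2.02 Å for C6-N9 at the transition state came out 0.10 Å too short, which counts as a hit. On the place of the saddle point along the path: the blind forecast that the transition state would be late does not hold: the transition state is central. On the height: the blind forecast of 37.0 kcal/mol for the barrier in electronic energy above the minimum at the reactant end of the path at M06-2X/def2-TZVP//B3LYP-D3(BJ)/def2-SVP in the gas phase came out 8.6 kcal/mol too low.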